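Start with the structures: `C1CC1[C:2](C1CC1)=[CH:5][CH2:3][N:9]=[N+:7]=[N-:1]>>C1CC1[C:2](C1CC1)([N:1]=[N+:7]=[N-:9])[CH:5]=[CH2:3]`. What do you see on the left? C2 carries two cyclopropyl groups and a double bond to C5. C5 is joined to the methylene carbon C3, and C3 holds the azide through N9. And on the right? C2 still has both cyclopropyl groups, but it now holds the azide through the other terminal nitrogen, N1, and C3 has become a methylene end. So N1-C2 forms and N9-C3 breaks. C3-C5 rises to a double bond and C5-C2 drops to a single bond.

As drawn, from left to right, this step is a [3,3]-sigmatropic shift of an allylic azide (Winstein rearrangement).

How high is the pass between these two structures? And when somebody quotes "the barrier", which number do you take? You need a convention for that. Barriers are counted from the reactant at its lowest located minimum; unless something else is named they are given in electronic energy, in the gas phase, at ωB97M-V/def2-TZVP//B3LYP-D3(BJ)/def2-SVP.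

On that convention the calculation starts you at a barrier in electronic energy above the reactant at its lowest located minimum at ωB97M-V/def2-TZVP//B3LYP-D3(BJ)/def2-SVP in the gas phase that comes to 26.4 kcal/mol. What happens when the vibrations enter? Zero-point energy is the vibrational energy that a molecule keeps even in its lowest vibrational state. Put that in and you reach a barrier in electronic energy with zero-point energy above the reactant at its lowest located minimum at ωB97M-V/def2-TZVP//B3LYP-D3(BJ)/def2-SVP in the gas phase that comes to 24.7 kcal/mol. Seen as a shift, going from electronic energy to electronic energy with zero-point energy at B3LYP-D3(BJ)/def2-SVP in the gas phase lowers the barrier, counted from the reactant at its lowest located minimum, by 1.7 kcal/mol.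

What comes with enthalpy? The next rung on your ladder is a barrier in enthalpy above the reactant at its lowest located minimum at ωB97M-V/def2-TZVP//B3LYP-D3(BJ)/def2-SVP in the gas phase that comes to 24.5 kcal/mol. Seen as a shift, going from electronic energy to enthalpy at B3LYP-D3(BJ)/def2-SVP in the gas phase lowers the barrier, counted from the reactant at its lowest located minimum, by 1.9 kcal/mol.

And free energy? Here you read a barrier in free energy (harmonic, 1 atm) above the reactant at its lowest located minimum at ωB97M-V/def2-TZVP//B3LYP-D3(BJ)/def2-SVP in the gas phase that comes to 26.0 kcal/mol. As a shift, going from electronic energy to free energy (harmonic, 1 atm) at B3LYP-D3(BJ)/def2-SVP in the gas phase moves the barrier, counted from the reactant at its lowest located minimum, by 0.4 kcal/mol, which counts as about the same.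

How much hangs on the low vibrational modes? Handling them after Grimme brings you to a barrier in free energy (low modes after Grimme, 1 atm) above the reactant at its lowest located minimum at ωB97M-V/def2-TZVP//B3LYP-D3(BJ)/def2-SVP in the gas phase that comes to 25.3 kcal/mol.

Now change the standard state. The harmonic treatment then offers a barrier in free energy (harmonic, 1 M) above the reactant at its lowest located minimum at ωB97M-V/def2-TZVP//B3LYP-D3(BJ)/def2-SVP in the gas phase that comes to 26.0 kcal/mol. The Grimme treatment offers a barrier in free energy (low modes after Grimme, 1 M) above the reactant at its lowest located minimum at ωB97M-V/def2-TZVP//B3LYP-D3(BJ)/def2-SVP in the gas phase that comes to 25.3 kcal/mol.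

Where does the step lead? The step has a reaction energy in electronic energy between the minima at the two ends of the path at B3LYP-D3(BJ)/def2-SVP in the gas phase that comes to 3.6 kcal/mol. The path also has a reaction energy in electronic energy between the minima at the two ends of the path at ωB97M-V/def2-TZVP//B3LYP-D3(BJ)/def2-SVP in the gas phase that comes to 1.6 kcal/mol.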